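Which bonds change in the step `O=[CH:7][NH:4][CH:2]=O>>O=[CH2:7].O=[C:2]=[NH:4]`, and what barrier do two kinds of calculation give for it? C7-H2 has to be made, and C2-H2 and N4-C7 have to be broken. A class means here the same pattern of bonds that form, break or change their order, between the same elements; its members are steps of two public data sets, computed anew.

The reactant, `O=[CH:7][NH:4][CH:2]=O`, is diformamide: one nitrogen, N4, carries two formyl groups and a hydrogen of its own. It is an open chain and holds no ring. C2 is the carbon of one formyl group; it bears H2 and a doubly bonded oxygen, and a single bond joins it to N4. C7 is the carbon of the other formyl group; it bears its own hydrogen and a doubly bonded oxygen, and a single bond joins it to N4 as well. As drawn, the two carbons carry the same atoms, and the labels alone say which one gives up its hydrogen and which one receives it. One molecule goes in and two come out. H2 passes from C2 to C7, and N4-C7 breaks. At the saddle point the reacting atoms C2, N4, C7 and H2 form a ring of four atoms. Neither oxygen takes part in a bond change: each stays doubly bonded to its carbon. C7 now bears two hydrogens, the former H2 among them, and is the carbon of formaldehyde, `C=O`. C2-N4 rises to a double bond, which leaves C2 with two double bonds and no hydrogen, and N4 with its own hydrogen, in isocyanic acid, `N=C=O`.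

Electronic energies in the gas phase, barriers from the minimum at the reactant end of the path; both levels on geometries from B3LYP-D3(BJ)/def2-SVP. This step's barrier is 72.1 kcal/mol at B3LYP/def2-SVP and 72.1 kcal/mol at B3LYP-D3(BJ)/def2-SVP: it moves by 0.0 kcal/mol. Its class, 86 steps computed alike, has a median of -0.3 kcal/mol for that change, with eight of ten from -0.7 kcal/mol to +0.2 kcal/mol: this step lies inside that span. Between B3LYP/def2-SVP and B3LYP-D3(BJ)/def2-SVP the class's median move is small, -0.3 kcal/mol: on a next step of this class computed alike it is the allowance that counts: 0.5 kcal/mol around the barrier at B3LYP/def2-SVP with the median added, as in eight of ten or more of these steps. On this step itself 72.1 kcal/mol with the median added gives 71.8 kcal/mol, 0.3 kcal/mol from the 72.1 kcal/mol at B3LYP-D3(BJ)/def2-SVP: within that allowance; with nothing added the two barriers lie 0.0 kcal/mol apart; this step is one of the 86 steps counted.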